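Notes to self on this rearrangement, starting with what has to change in `CCC(=O)/[CH:8]=[CH:2]/[CH2:5][N+:6](C)(C)[O-:1]>>CCC(=O)[C@H:8]([CH:2]=[CH2:5])[O:1][N:6](C)C`: C8-O1 forms and C5-N6 breaks. That makes two bonds to track as made or lost, one of each. Now walk the chain in the reactant. An ethyl ketone carbonyl is attached to C8, C8 is double-bonded to C2 with a trans arrangement as drawn, C2 carries the methylene C5, and C5 is attached to N6. N6 bears two methyl groups and O1, and the drawing puts a formal plus on N6 and a formal minus on O1. So this is an amine oxide whose nitrogen sits on an allylic carbon.

O1 stays attached to N6 on both sides of the arrow, and it picks up C8 as a second partner. N6 parts from C5. The alkene has to relocate as well: C2-C5 rises to a double bond, and C8-C2 drops to a single bond. C5 begins as a methylene between C2 and N6 and finishes as the terminal methylene of a vinyl group. In the product C8 carries four different groups: hydrogen, the ketone carbonyl, the vinyl group and O1. So C8 is a stereocentre, drawn with one configuration. N6 ends with two methyl groups and O1, and both formal charges are gone. The ethyl group, the ketone carbonyl and the two methyl groups stand unchanged on both sides. Five atoms carry a reacting label, and at the transition state in the calculation the ketone carbonyl is s-cis to the reacting C8-C2 double bond. Next question for these notes: how high is the barrier at this one saddle point?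

Each number in a solvent rests on single points at the gas-phase geometries, in electronic energy at B3LYP-D3(BJ)/def2-SVP, and is set against the gas phase; the barrier is counted from the minimum at the reactant end of the path; up to 0.5 kcal/mol counts as about the same. This step has a barrier of 7.9 kcal/mol in the gas phase. For acetonitrile, the conductor-like model raises the barrier by 4.3 kcal/mol; SMD raises it by 3.4 kcal/mol. For toluene, the conductor-like model raises the barrier by 2.4 kcal/mol; SMD raises it by 1.7 kcal/mol. In the conductor-like model the barrier comes out 1.9 kcal/mol higher in acetonitrile than in toluene. The charges are IAO charges. The labelled atoms are O1, N6, C5, C2 and C8 as drawn, the chain from the oxide oxygen through the nitrogen and the methylene to the two alkene carbons, and at them C8-O1 forms, C5-N6 breaks, C2-C5 rises to a double bond and C8-C2 drops to a single bond. At the transition state the labelled atoms bear 0.29 e less charge, signs aside, than at the reactant end of the path. Take 100 steps computed alike whose labelled atoms bear over 0.10 e less charge, signs aside, at the transition state: acetonitrile in the conductor-like model lowers the barrier in 31 of them, leaves it about the same in 36 and raises it in 33; this step is among the 33 with the higher barrier; in SMD acetonitrile raises this step's barrier. B3LYP-D3(BJ)/def2-SVP puts this step's gas-phase barrier too low: on the same geometries ωB97M-V/def2-TZVP gives 19.6 kcal/mol.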